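`O=c1o[cH:8][cH:5][cH:3][cH:7]1.CO[C:4](C)=[CH2:9]`

I need two new bonds, C7-C4 and C8-C9, and I read them off `O=c1o[cH:8][cH:5][cH:3][cH:7]1.CO[C:4](C)=[CH2:9]>>CO[C@:4]1(C)[C@H:7]2C(=O)O[C@H:8]([CH:5]=[CH:3]2)[CH2:9]1`. No bond breaks as drawn. The ring of `O=c1[cH:7][cH:3][cH:5][cH:8]o1` has six atoms: the carbonyl carbon, the ring oxygen, C8, C5, C3 and C7. C7 is bonded to the carbonyl carbon, and C8 to the ring oxygen. In `[CH2:9]=[C:4](C)OC`, C4 carries the methoxy and methyl groups, and C9 is the methylene end. So C7 meets the substituted alkene carbon, and C8 meets the methylene end. C4-C9 drops to a single bond. C3-C5 rises to a double bond. C7-C3 and C5-C8 each drop to a single bond. The carbonyl carbon and the ring oxygen end up as a bridge between C7 and C8 in `CO[C@@]1(C)C[C@H]2C=C[C@@H]1C(=O)O2`.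

The step drawn here, read from left to right, is a Diels-Alder reaction of a 2-pyrone with an alkene.

How high is the barrier of this step? From which starting point is it counted? What does the same saddle point give at other levels?

I fix my terms now: read every energy as electronic energy at ωB97M-V/def2-TZVP on geometries from B3LYP-D3(BJ)/def2-SVP in the gas phase unless the sentence names something else, and every barrier as measured from the separated molecules. The calculation gives a 22.3 kcal/mol barrier in electronic energy above the separated molecules at ωB97M-V/def2-TZVP//B3LYP-D3(BJ)/def2-SVP in the gas phase. The two molecules also form a complex, the minimum at the reactant end of the path. What if I count from there? Then I get a 24.5 kcal/mol barrier in electronic energy above the complex of the two partners at ωB97M-V/def2-TZVP//B3LYP-D3(BJ)/def2-SVP in the gas phase.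

Now I step over to the level that made the geometries. How far apart do the two zeros lie there? Counted from the complex of the two partners the barrier in electronic energy at B3LYP-D3(BJ)/def2-SVP in the gas phase is 4.6 kcal/mol higher than counted from the separated molecules. One caution: in a basis of this size each partner borrows the other's basis functions once the two are close, which lowers the complex and the transition state by a few kcal/mol against the separated molecules (basis-set superposition).

Next I hold the structures still and change the level. One set of structures, the saddle point and the minima on both sides as optimised at B3LYP-D3(BJ)/def2-SVP, gives a barrier in electronic energy above the separated molecules in the gas phase of 16.4 kcal/mol at B3LYP-D3(BJ)/def2-SVP, 16.1 kcal/mol at B3LYP-D3(BJ)/6-31G(d), 17.8 kcal/mol at M06-2X/6-31G(d), 18.8 kcal/mol at ωB97X-D/def2-SVP and 22.3 kcal/mol at ωB97M-V/def2-TZVP. How far does each one move from the level of the geometries? One swap touches the basis alone. From B3LYP-D3(BJ)/def2-SVP to B3LYP-D3(BJ)/6-31G(d)//B3LYP-D3(BJ)/def2-SVP the barrier, counted from the separated molecules, moves by 0.3 kcal/mol, which counts as about the same; both barriers are in electronic energy in the gas phase. The next swaps functional and basis. From B3LYP-D3(BJ)/def2-SVP to M06-2X/6-31G(d)//B3LYP-D3(BJ)/def2-SVP the barrier, counted from the separated molecules, rises by 1.4 kcal/mol; both barriers are in electronic energy in the gas phase. The last swaps the functional alone. From B3LYP-D3(BJ)/def2-SVP to ωB97X-D/def2-SVP//B3LYP-D3(BJ)/def2-SVP the barrier, counted from the separated molecules, rises by 2.4 kcal/mol; both barriers are in electronic energy in the gas phase.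

Where does the step lead? The path has a reaction energy in electronic energy between the minima at the two ends of the path at B3LYP-D3(BJ)/def2-SVP in the gas phase that comes to -14.9 kcal/mol. It also has a reaction energy in electronic energy between the minima at the two ends of the path at ωB97M-V/def2-TZVP//B3LYP-D3(BJ)/def2-SVP in the gas phase that comes to -22.5 kcal/mol.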